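As drawn, the reactant `O=[C:5]1[NH:4]C[C@@H:7]1O` is a ring of four atoms. The carbonyl carbon C5 is bonded to the ring nitrogen N4 on one side and to C7 on the other. C7 carries a hydroxyl group and the hydrogen H7, and a methylene group links C7 back to N4. In the product `O=[CH:5][C@:7]1(O)C[NH:4]1` the nitrogen sits in a ring of three atoms with C7 and the methylene carbon, and C5 has become a formyl group attached to C7. Four bonds are involved. C5-H7 forms and C7-N4 forms, while C7-H7 breaks and N4-C5 breaks. Nitrogen and hydrogen thus exchange places across the bond that joins C5 and C7, and the reacting atoms make up a ring of four atoms at the saddle point. The labelled equation is `O=[C:5]1[NH:4]C[C@@H:7]1O>>O=[CH:5][C@:7]1(O)C[NH:4]1`.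

From the structures alone, a forecaster expected a costly step. It reasoned that the amide bond to be broken is a strengthened one and that nothing acidic or basic stands by to assist. The forecaster thought that the hydroxyl oxygen on C7 would ease the departure of H7 somewhat. The product should lie above the reactant in energy, the forecaster argued, since the amide is given up and a three-membered ring is made, and it reasoned that the transition state would therefore be late. On the sequence, the forecaster pictured the heavy atoms moving ahead of the hydrogen, and it expected the loss of H7 from C7 to begin before the new bond to C5 is established. Because these two migrations should not keep pace, the forecaster expected a path in two stages.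

Two conventions are needed for following the path. On energies, barriers are counted from the minimum at the reactant end of the path; unless something else is named they are given in electronic energy, in the gas phase, at B3LYP-D3(BJ)/def2-SVP. On bonding, the bond orders are of Wiberg's kind, in the IAO basis.

The place to look near the reactant end is H7, still attached to C7 and facing the carbonyl carbon: at 2% of the stretch of the path in which the bonds change the electronic energy at B3LYP-D3(BJ)/def2-SVP in the gas phase is 22.0 kcal/mol above the minimum at the reactant end of the path, with C5-H7 at 1.79 Å (bond order 0.04), C7-N4 at 2.07 Å (0.03), C7-H7 at 1.13 Å (0.84), N4-C5 at 1.48 Å (1.06). Where along this stretch does the saddle point come? In the calculation, the transition state comes at 24% of the stretch of the path in which the bonds change. The climb to it amounts to a barrier of 77.0 kcal/mol in electronic energy above the minimum at the reactant end of the path at B3LYP-D3(BJ)/def2-SVP in the gas phase, and a single-point refinement on the same geometry yields a barrier of 76.6 kcal/mol in electronic energy above the minimum at the reactant end of the path at ωB97M-V/def2-TZVP//B3LYP-D3(BJ)/def2-SVP in the gas phase. The blind forecast of 58.0 kcal/mol for the barrier in electronic energy above the minimum at the reactant end of the path at B3LYP-D3(BJ)/def2-SVP in the gas phase came out 19.0 kcal/mol too low. Regarding its position, the blind forecast that the transition state would be late does not hold: judged by how far the bond changes have come, the transition state is central.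

Do the four bonds change together or one after the other? The two bonds to hydrogen can be located individually: C7-H7 reaches half of its change at 13% of the stretch of the path in which the bonds change, and C5-H7 reaches half of its change at 16% of that stretch. The blind forecast that C7-H7 would change before C5-H7 along the path does not hold: along the path C7-H7 and C5-H7 change together. The amide bond comes next under scrutiny, where along the path C7-H7 changes before N4-C5. For the ring closure onto C7, along the path C7-N4 lags behind N4-C5. The blind forecast that the heavy atoms would move ahead of the hydrogen therefore does not hold. As to the profile as a whole, the blind forecast that the path would run in two stages does not hold: the path runs in one stage.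

What remains to inspect is the nitrogen at the product end of the stretch, between the carbon it leaves and the carbon it joins: at 100% of the stretch of the path in which the bonds change the electronic energy at B3LYP-D3(BJ)/def2-SVP in the gas phase is 33.7 kcal/mol above the minimum at the reactant end of the path, with C5-H7 at 1.12 Å (bond order 0.90), C7-N4 at 1.61 Å (0.76), C7-H7 at 2.24 Å (0.00), N4-C5 at 2.33 Å (0.09).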